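In `CC(C)(C)[S:3][O:9][CH2:7][C:1]#[C:5]c1cccnc1>>CC(C)(C)[S@:3](=[O:9])[C:5](c1cccnc1)=[C:1]=[CH2:7]`, the bond C5-S3 has to be made and the bond C7-O9 has to be broken. The step drawn here, read from left to right, is a [2,3]-sigmatropic rearrangement of a propargylic sulfenate to an allenyl sulfoxide.

On the left stands a neutral molecule, `CC(C)(C)[S:3][O:9][CH2:7][C:1]#[C:5]c1cccnc1`. Its sulfur, S3, carries two single bonds, one to a tert-butyl group and one to O9. O9 is singly bonded to C7, a methylene carbon with two hydrogens. C7 is singly bonded to C1, and C1 is tied to C5 by a triple bond. C5 carries a pyridine ring, attached through a ring carbon that has one further ring carbon between it and the ring nitrogen. S3, O9, C7, C1 and C5 make an unbranched chain of five atoms, and the new bond C5-S3 joins the two ends of that chain.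

On the right stands `[CH2:7]=[C:1]=[C:5](c1cccnc1)[S@@:3](=[O:9])C(C)(C)C`, again a neutral molecule. S3 has three neighbours here: the tert-butyl group, O9 and C5. It is drawn as a stereocentre with one defined configuration. With C7-O9 lost, O9 is a terminal oxygen bonded to S3 alone, and O9-S3 rises to a double bond. C5 carries S3, the pyridine ring and a double bond to C1, where the left side has a triple bond between the same two atoms. C1-C7 rises to a double bond. C1 bears neither hydrogen nor substituent and stands between the two double bonds of the allene, and C7 is its methylene end.

The energies are electronic, in the gas phase; a reaction energy is the difference between the reactant and the product, each at its lowest located minimum; the geometries come from B3LYP-D3(BJ)/def2-SVP and stay the same at both levels. From M06-2X/def2-TZVP to ωB97M-V/def2-TZVP this step's reaction energy goes from -0.2 kcal/mol to -3.0 kcal/mol: a shift of -2.8 kcal/mol. Within the class, over 138 counted steps, the shift has a median of -2.6 kcal/mol, eight of ten from -3.4 kcal/mol to -1.9 kcal/mol; not among those counted, this step lies inside that span. As to a further step of the class, take 2.6 kcal/mol off the value at M06-2X/def2-TZVP, and the result estimates that step's reaction energy at ωB97M-V/def2-TZVP, give or take 0.8 kcal/mol, as far as that span reaches from the median; that margin is on the change of level alone. Worked on this step, -0.2 kcal/mol less 2.6 kcal/mol makes -2.8 kcal/mol, against -3.0 kcal/mol at ωB97M-V/def2-TZVP, a gap of 0.2 kcal/mol, inside the margin; without the median shift the two values lie 2.8 kcal/mol apart.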